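The ring of atoms in which the bonds change is the six-membered ring of the sultine on the left of `CC(=O)[C@H:9]1[CH:3]=[CH:6][CH2:7][S@:5](=O)[O:1]1>>CC(=O)/[CH:9]=[CH:3]\[CH:6]=[CH2:7].O=[S:5]=[O:1]`. As drawn, from left to right, this step is a retro-hetero-Diels-Alder loss of sulfur dioxide from a sultine to a diene. In that ring O1 links S5 to C9. S5 also carries a second oxygen, drawn outside the ring with a double bond, and the methylene carbon C7. C7 is joined to C6, and C6 and C3 share the ring's carbon-carbon double bond, each with one hydrogen. C3 is joined to C9, which bears one hydrogen and an acetyl group; C9 and S5 are both drawn as stereocentres. Two bonds break: C7-S5 and C9-O1. C3-C9 rises to a double bond, C7-C6 rises to a double bond, O1-S5 rises to a double bond, and C6-C3 drops to a single bond. The open-chain diene has the acetyl group on C9 and C6 on C3 drawn cis across the new C3-C9 double bond, and a methylene end at C7; S5 now bears O1 and the second oxygen as sulfur dioxide. At the saddle point the reacting atoms form a ring of six atoms, with an endo, s-cis shape: the non-reacting carbonyl group on C9 has its oxygen on the same side of its bond to C9 as the forming double bond C3-C9. One level throughout, B3LYP-D3(BJ)/def2-SVP, geometries and harmonic frequencies included; 298.15 K, an ideal gas at 1 atm; in this class one molecule passes through the saddle point; each barrier is taken from the reactant at its lowest located minimum. A Gibbs free energy of activation adds to the electronic barrier the changes in zero-point energy, thermal enthalpy and, times minus the temperature, entropy. This step's barrier goes from 22.1 kcal/mol in electronic energy to 21.0 kcal/mol in free energy: by -1.1 kcal/mol. 324 of this class's steps give a median correction of -1.9 kcal/mol; their middle four fifths span -2.3 kcal/mol to -1.2 kcal/mol; the step told here lies over that range. For a further step of the class: its electronic barrier less 1.9 kcal/mol, margin 0.7 kcal/mol: enough in at least four of five counted steps. On this step the rule predicts 20.2 kcal/mol, the calculation finds 21.0 kcal/mol, 0.8 kcal/mol away, outside the margin.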